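A: Every bond stays in place across this step, and the start and the end are drawn alike. Take `[F:1][c:6]1cc(F)c[c:4]([c:9]1-[c:2]1[c:7](N[C@@H:5](C(C)C)C)c2c(nccn2)n[c:3]1[F:10])[F:8]`, case A, beside `c1[c:14]([F:18])[c:15]([c:20](cc1F)[F:11])-[c:12]1[c:19](N2[CH2:17]CC2)n2ncnc2n[c:16]1[Cl:13]`, case B.

B: OrbMol v2 (a neural network potential) yielded both geometries and energies.

A: In both drawings the axis joins a benzene ring carrying fluorines to a six-membered ring of a fused system, and that six-membered ring also carries a nitrogen group. On each benzene ring, another fluorine sits opposite the axis. Each shows a biaryl-type turn through the plane.

B: The partner rings differ. In case A the partner ring holds one ring nitrogen and shares an edge with a pyrazine ring. Its nitrogen group is an open-chain amine with a hydrogen on nitrogen, and the attached carbon carries H5, a methyl group and an isopropyl group. In case B one ring nitrogen of the partner ring is shared with a five-membered triazole ring. Its nitrogen group is a four-membered azetidine ring, and H17 sits on a ring carbon bonded to that nitrogen.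

A: Which atoms flank the axis in the first drawing? Of the four atoms beside the axis of case A, C7 bears a nitrogen substituent, C3 bears a fluorine, C6 bears a fluorine and C4 bears a fluorine. In the flat form of case A C7 lines up with C4, and C3 with C6.

B: At the saddle point the twist about C2-C9 of case A comes to 5°; it is about 65° at the start and about 65° at the end. The torsion C7-C2-C9-C6 of case A measures 172° in the transition structure. On the edge where C7 of case A faces C4, the closest contact at the saddle point is H5···F8 at 2.35 Å. At the transition state, where C3 of case A meets C6, F10···F1 is down to 2.33 Å. C2-C9 of case A moves from 1.48 Å through 1.49 Å at the saddle to 1.48 Å. At the start the angle C2-C9-C6 of case A is 123°, at the saddle point 124°, at the end 122°.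

A: And in the second drawing? Around C15-C12 of case B, C20 bears a fluorine, C14 bears a fluorine, C16 bears a chlorine and C19 bears a nitrogen substituent. In the flat form of case B C20 lines up with C19, and C14 with C16.

B: The twist of one ring against the other of case B is about 80° at the start, 6° in the transition state and about 75° at the end. At the transition state the torsion C20-C15-C12-C16 of case B comes to -177°. Where C20 of case B passes C19, the nearest approach is F11···H17 at 2.25 Å. On the edge where C14 of case B faces C16, the closest contact at the transition state is F18···Cl13 at 2.66 Å. The angle C20-C15-C12 of case B moves from 122° through 125° at the transition state to 123°. C15-C12 of case B is 1.48 Å at all three points.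

A: The potential was fitted to ωB97M-V in def2-TZVPD. Now for the energies of both turns.

B: The scale is gas-phase electronic energy, from the starting form. The profile of the first turn holds a saddle point 27.9 kcal/mol above the start for case A, and beside it stands a climb of 33.8 kcal/mol to the saddle point for case B. Each barrier comes from one starting conformer only.

A: What about the end points? The end minus the start of case A comes to 0.0 kcal/mol, and the two count as level. The end of case B lies at 0.0 kcal/mol against the start, which counts as level.

B: Each molecule has one located saddle point here, and others may exist. Now set the barriers side by side.

A: Case A passes over a barrier 5.9 kcal/mol lower than that of case B.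

B: The chlorine and the azetidine ring belong to case B, the pyrazine ring and the open-chain amine to case A. These are different molecules, so a gap in barrier need not come from the axis alone.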